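A forecaster handed only the structures would look at the two ends of the step and ask what they trade. The two ends are `Clc1cccc([C@H:2]([CH:9]=[CH2:3])[O:1][C:7](C(Cl)(Cl)Cl)=[NH:5])c1>>Clc1cccc(/[CH:2]=[CH:9]\[CH2:3][NH:5][C:7](C(Cl)(Cl)Cl)=[O:1])c1`. As drawn, from left to right, this step is a [3,3]-sigmatropic rearrangement of an allylic imidate to an amide (the Overman type).

On the left, O1 links C2 to C7. C2 carries a hydrogen, the chlorinated aryl ring and the vinyl group made of C9 and C3, while C7 carries the trichloromethyl group and a double bond to N5, which bears a hydrogen. On the right the atoms are joined differently. N5-C3 forms and O1-C2 breaks. C9-C3 drops to a single bond and C2-C9 rises to a double bond. N5-C7 drops to a single bond and C7-O1 rises to a double bond. O1, C2, C9, C3, N5 and C7 are the atoms that any picture of the step has to follow.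

From these structures the forecaster reasoned that the imidate would give way to a much more stable amide linkage. The forecaster argued that this exchange would pull the transition state toward the reactant side. It expected the aryl ring on C2 to take up positive charge as the carbon-oxygen bond stretched. The forecaster thought that the trichloromethyl group on C7 would make the oxygen a better leaving partner. It pictured a loose transition state in which bond breaking would run ahead of bond forming. The breaking bond O1-C2 was expected to be the shorter of the two at the transition state, with the forming bond N5-C3 noticeably longer. The barrier was expected to be that of a thermal shift helped by the benzylic centre at C2. The forecaster concluded from the loose geometry and the exchange of linkages that the transition state would be early rather than central.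

The calculation finds a saddle point with a single imaginary frequency of 325i cm-1. The path has a single stage. The reacting atoms form a ring of six atoms there, and these lie roughly as in the chair form of cyclohexane, not as in its boat form.

The lengths of the two changing bonds come next. The breaking bond starts from O1-C2 measuring 1.45 Å at the reactant end of the path and reaches O1-C2 measuring 2.01 Å at the transition state. The forecast of 2.00 Å for O1-C2 is 0.01 Å shorter than the calculated value and counts as a hit. The forming bond has its end point in N5-C3 measuring 1.45 Å at the product end of the path, and on the way there the path passes N5-C3 measuring 2.32 Å at the transition state. The forecast of 2.25 Å for N5-C3 is 0.07 Å shorter than the calculated value and counts as a hit.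

How much does reaching this geometry cost? What follows is electronic energy at ωB97M-V/def2-TZVP on geometries from B3LYP-D3(BJ)/def2-SVP in the gas phase wherever nothing else is named, with each barrier counted from the reactant at its lowest located minimum. The climb comes out as a barrier of 35.5 kcal/mol in electronic energy above the reactant at its lowest located minimum at ωB97M-V/def2-TZVP//B3LYP-D3(BJ)/def2-SVP in the gas phase. The blind forecast of 26.0 kcal/mol for the barrier in electronic energy above the reactant at its lowest located minimum at ωB97M-V/def2-TZVP//B3LYP-D3(BJ)/def2-SVP in the gas phase lies 9.5 kcal/mol under the calculated value. For the step as a whole there is a reaction energy of -17.2 kcal/mol in electronic energy between the separate, relaxed molecules of the two sides at ωB97M-V/def2-TZVP//B3LYP-D3(BJ)/def2-SVP in the gas phase.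

That leaves the question of where on the path the saddle point stands. By bond order is meant the Wiberg bond order in the IAO basis, by charge the IAO charge, at B3LYP-D3(BJ)/def2-SVP. The two bonds that form and break appear as O1-C2 with a bond order of 0.35 at the transition state and N5-C3 with a bond order of 0.23. Around C7 the calculation has C7-O1 with a bond order of 1.38 and N5-C7 with a bond order of 1.60. Around C9 it has C2-C9 with a bond order of 1.32 and C9-C3 with a bond order of 1.60. In terms of progress, O1-C2 has covered 61% of the way to its product bond order, and N5-C3 has covered 23% of the way to its product bond order. On average the two forming and breaking bonds stand at 42% of their change in bond order. The imaginary mode divides its stretching: N5-C3 makes up 51% of the stretching of the two forming and breaking bonds in the imaginary mode, and O1-C2 makes up 49% of the stretching of the two forming and breaking bonds in the imaginary mode. At the transition state, O1-C2 is further along than N5-C3. The blind forecast that the transition state would be early does not hold: this is a central transition state.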